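The forecaster thought at once of extrusion: this ring should shed its sulfur as sulfur dioxide. I check that against the drawing before going further. The starting material is `O=[S:7]1(=O)[CH2:6][CH:4]=[C:9](c2ccc(Cl)cc2)[CH2:8]1`. It has a five-membered ring. S7 carries two oxygens and is bonded to C6 and C8. C6 is bonded to C4, and C8 is bonded to C9. C4 and C9 share the double bond of the ring. The chlorophenyl group stands on C9.

Now the bond changes. C6-S7 and C8-S7 break. C6-C4 rises to a double bond. C9-C8 rises to a double bond. C4-C9 drops to a single bond. The sulfur keeps both oxygens and leaves as `O=S=O`. The carbon skeleton leaves as the diene `C=CC(=C)c1ccc(Cl)cc1`. The chlorophenyl ring takes no part in the list of changes. I commit to that bond list and move on.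

What would the height be? The forecaster reasoned that two strong carbon-sulfur bonds must be stretched hard before the new conjugation pays anything back. It expected the aryl group on C9 to help a little. The forecaster concluded that the barrier should come out slightly under that of the bare parent ring.

What would the two breaking bonds look like at the top? The forecaster argued that the aryl group would ease partial breaking on its own side. It reasoned that C8-S7, next to C9, should therefore stretch further than C6-S7. Both bonds should reach well past their normal length and should stay unbroken.

Where would the saddle point sit? The forecaster reasoned that the bonds would be only partly severed while the conjugation was forming. It concluded that the transition state should be central.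

That is the forecast. Now I open the calculation, and I take the energy to begin with. One convention comes ahead of any figure: barriers are counted from the minimum at the reactant end of the path; unless something else is named they are given in electronic energy, in the gas phase, at PBE0-D3(BJ)/def2-TZVP//B3LYP-D3(BJ)/def2-SVP. The saddle point carries a single imaginary frequency of 289i cm-1. Its height comes out as a barrier of 32.6 kcal/mol in electronic energy above the minimum at the reactant end of the path at PBE0-D3(BJ)/def2-TZVP//B3LYP-D3(BJ)/def2-SVP in the gas phase. The blind forecast of 33.0 kcal/mol for the barrier in electronic energy above the minimum at the reactant end of the path at PBE0-D3(BJ)/def2-TZVP//B3LYP-D3(BJ)/def2-SVP in the gas phase lies 0.4 kcal/mol over the calculated value and counts as a hit. For the step as a whole I note a 22.0 kcal/mol reaction energy in electronic energy between the minima at the two ends of the path at PBE0-D3(BJ)/def2-TZVP//B3LYP-D3(BJ)/def2-SVP in the gas phase.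

Now the geometry, one bond at a time. I take C6-S7 and go from C6-S7 measuring 1.84 Å at the reactant end of the path to C6-S7 measuring 2.44 Å at the transition state. The forecast of 2.32 Å for C6-S7 is 0.12 Å shorter than the calculated value and counts as a hit. The other bond is next. Here I go from C8-S7 measuring 1.84 Å at the reactant end of the path to C8-S7 measuring 2.16 Å at the transition state. The forecast of 2.46 Å for C8-S7 is 0.30 Å longer than the calculated value. The guess that C8-S7 would stretch further than C6-S7 does not hold: C6-S7 is the longer bond at the transition state.

Lengths are one measure, and I want a second. By bond order is meant the Wiberg bond order in the IAO basis, by charge the IAO charge, at B3LYP-D3(BJ)/def2-SVP. The two bonds to sulfur show a bond order of 0.28 for C6-S7 at the transition state and a bond order of 0.44 for C8-S7. The carbon chain shows a bond order of 1.45 for C6-C4, a bond order of 1.28 for C9-C8 and a bond order of 1.42 for C4-C9.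

The sulfur atom deserves a look as well. Its starting point is a charge of 1.92 e on S7 at the reactant end of the path, and the saddle point has a charge of 1.53 e on S7 at the transition state.

The last question is how far the breaking has come. C6-S7 has covered 63% of the way to its product bond order. C8-S7 has covered 45% of the way to its product bond order. The two breaking bonds have made 54% of their change in bond order on average. The step has a synchronicity of 0.83 at the transition state. The blind forecast that the transition state would be central holds: the saddle point is central. This step's reaction energy is better taken from ωB97M-V/def2-TZVP, which on the same geometries gives +14.2 kcal/mol.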